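All four paths start from the same two molecules, the diene `[CH2:7]=[CH:6]/[CH:8]=[CH:5]/[N+](=O)[O-]` and the alkene `O=C/[CH:1]=[CH:4]/C(F)(F)F`. In the diene, C5 carries the nitro group and C7 is the methylene end; in the alkene, C1 carries the formyl group and C4 the trifluoromethyl group. In every case two new carbon-carbon bonds form, one at C5 and one at C7, and a ring of six carbon atoms closes. C6-C8 rises to a double bond. C7-C6 drops to a single bond, as does C8-C5, and C4-C1 drops to a single bond as well. At each transition state the reacting atoms form a ring of six atoms, and the formyl group is s-cis to the reacting double bond beside it. The exo ortho path, written with these labels, is `O=[N+]([O-])/[CH:5]=[CH:8]/[CH:6]=[CH2:7].O=C/[CH:1]=[CH:4]/C(F)(F)F>>O=C[C@H:1]1[C@H:5]([N+](=O)[O-])[CH:8]=[CH:6][CH2:7][C@@H:4]1C(F)(F)F`.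

The fork lies in how the ends are paired. On the two ortho paths C7-C4 and C5-C1 form; on the two meta paths C7-C1 and C5-C4 form. Within each pair the bonds are the same, and the paths go by the names endo and exo. The exo ortho and endo ortho paths end in `O=C[C@H]1[C@H]([N+](=O)[O-])C=CC[C@@H]1C(F)(F)F` and `O=C[C@H]1[C@@H]([N+](=O)[O-])C=CC[C@@H]1C(F)(F)F`, the endo meta and exo meta paths in `O=C[C@@H]1CC=C[C@H]([N+](=O)[O-])[C@H]1C(F)(F)F` and `O=C[C@@H]1CC=C[C@@H]([N+](=O)[O-])[C@H]1C(F)(F)F`.

For what comes, by bond order is meant the Wiberg bond order in the IAO basis, at B3LYP-D3(BJ)/def2-SVP. Three questions are open. How far has each new bond come at each transition state? How high is each barrier? And what goes with the barrier?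

Take the exo ortho path. In the optimised structure, C5-C1 at the transition state of the exo ortho path, 2.46 Å, is longer than C7-C4, 2.11 Å. C7-C4 has covered 42% of the way to its product bond order at the transition state of the exo ortho path, and C5-C1 has covered 25% of the way to its product bond order.

The endo meta path pairs the ends the other way. Here C5-C4 at the transition state of the endo meta path, 2.18 Å, is shorter than C7-C1, 2.36 Å. C7-C1 has covered 29% of the way to its product bond order at the transition state of the endo meta path, and C5-C4 has covered 39% of the way to its product bond order.

On the endo ortho path the bonds of the exo ortho path are forming again. C7-C4 at the transition state of the endo ortho path, 2.14 Å, is shorter than C5-C1, 2.44 Å. In bond order, C7-C4 has covered 42% of the way to its product bond order at the transition state of the endo ortho path, and C5-C1 has covered 23% of the way to its product bond order.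

The exo meta path completes the set. C5-C4 at the transition state of the exo meta path, 2.15 Å, is shorter than C7-C1, 2.37 Å. In bond order, C7-C1 has covered 31% of the way to its product bond order at the transition state of the exo meta path, and C5-C4 has covered 40% of the way to its product bond order.

Energies now enter the account: barriers are counted from the separated molecules; unless something else is named they are given in electronic energy, in the gas phase, at ωB97M-V/def2-TZVP//B3LYP-D3(BJ)/def2-SVP. The computed barriers stand in rising order of the barrier in electronic energy above the separated molecules at ωB97M-V/def2-TZVP//B3LYP-D3(BJ)/def2-SVP in the gas phase: the endo ortho path, 14.4 kcal/mol, and the exo ortho path, 15.3 kcal/mol, about the same; the endo meta path, 17.3 kcal/mol, and the exo meta path, 17.6 kcal/mol, about the same. Within the ortho pair, the barrier in electronic energy above the separated molecules at ωB97M-V/def2-TZVP//B3LYP-D3(BJ)/def2-SVP in the gas phase of the exo ortho path and that of the endo ortho path lie 0.9 kcal/mol apart, which counts as about the same. For these two, the endo ortho path and the exo ortho path lie too close to name a winner. Between the two endo paths, the barrier in electronic energy above the separated molecules at ωB97M-V/def2-TZVP//B3LYP-D3(BJ)/def2-SVP in the gas phase of the endo meta path lies 2.9 kcal/mol above that of the endo ortho path. Between the endo ortho and exo meta paths, the barrier in electronic energy above the separated molecules at ωB97M-V/def2-TZVP//B3LYP-D3(BJ)/def2-SVP in the gas phase of the endo ortho path lies 3.2 kcal/mol below that of the exo meta path.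

What do the four structures share in their position along the path? In the calculation, the transition state is early in all four paths. The two ortho structures each come with a further fact: at the transition state of the endo ortho path, C5-C1 is less advanced than C7-C4, and at the transition state of the exo ortho path, C5-C1 is less advanced than C7-C4.

The four products, for their part, stand in rising order of the reaction energy in electronic energy between the separate, relaxed molecules of the two sides at ωB97M-V/def2-TZVP//B3LYP-D3(BJ)/def2-SVP in the gas phase: the exo ortho path, -48.4 kcal/mol; the endo ortho path, -47.2 kcal/mol, and the endo meta path, -47.1 kcal/mol, about the same; the exo meta path, -44.4 kcal/mol.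

Does the reaction energy go along with the barrier here?

Among the four paths, in every pair that differs in both, the lower barrier in electronic energy above the separated molecules at ωB97M-V/def2-TZVP//B3LYP-D3(BJ)/def2-SVP in the gas phase goes with the lower reaction energy between the separate, relaxed molecules of the two sides; in one further pair the barrier differs though the reaction energy does not.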